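`COC(OC)c1cnc[c:8]([N:3]=[N+:1]=[N-:4])[n:6]1`

I start with the drawing and stay with it. The reactant has a six-membered ring holding two nitrogens. Walking round it, I meet a carbon bearing the dimethoxymethyl group, a carbon with hydrogen, a ring nitrogen, a second carbon with hydrogen, then C8, then N6, and N6 closes back to the carbon with the dimethoxymethyl group. So N6 has two ring neighbours: C8 on one side and that substituted carbon on the other. C8 carries the azide group. N3 is the nitrogen bound to C8, N1 is the middle nitrogen with the formal positive charge, and N4 is the end nitrogen with the formal negative charge.

Now the step as drawn: `COC(OC)c1cnc[c:8]([N:3]=[N+:1]=[N-:4])[n:6]1>>COC(OC)c1cnc[c:8]2[n:3][n:1][n:4][n:6]12`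

As drawn, from left to right, this step is an azide-tetrazole ring closure.

I read it off. N6-N4 forms. The new ring holds C8, N3, N1, N4 and N6. The product has a five-membered ring fused to the six-membered one, and it shows no formal charges. The dimethoxymethyl group stands on the same ring carbon on both sides.

I note where the structures come from: the saddle point and the minima on both sides were optimised at B3LYP-D3(BJ)/def2-SVP. Every other level is a single point on those structures. That leaves three questions. How high is the saddle point? How far does that number differ from level to level? Where does the product land against the reactant?

Here the level is B3LYP-D3(BJ)/def2-SVP in the gas phase, energies are told in electronic energy and a barrier is measured from the reactant at its lowest located minimum, save where something else is named. My reference is a barrier of 21.1 kcal/mol above the reactant at its lowest located minimum, in electronic energy at B3LYP-D3(BJ)/def2-SVP in the gas phase. I take the basis sets one after another, and the opening single point yields a barrier of 17.9 kcal/mol above the reactant at its lowest located minimum, in electronic energy at B3LYP-D3(BJ)/6-31G(d)//B3LYP-D3(BJ)/def2-SVP in the gas phase. The next basis set brings a barrier of 21.0 kcal/mol above the reactant at its lowest located minimum, in electronic energy at B3LYP-D3(BJ)/def2-TZVP//B3LYP-D3(BJ)/def2-SVP in the gas phase. One functional remains, and for it the calculation has a barrier of 24.0 kcal/mol above the reactant at its lowest located minimum, in electronic energy at M06-2X/def2-TZVP//B3LYP-D3(BJ)/def2-SVP in the gas phase.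

Now the product end of the path. My reference there is a 3.0 kcal/mol reaction energy between the reactant and the product, each at its lowest located minimum, in electronic energy at B3LYP-D3(BJ)/def2-SVP in the gas phase. In the same order I write down a -0.7 kcal/mol reaction energy between the reactant and the product, each at its lowest located minimum, in electronic energy at B3LYP-D3(BJ)/6-31G(d)//B3LYP-D3(BJ)/def2-SVP in the gas phase. Beside it stands a 3.1 kcal/mol reaction energy between the reactant and the product, each at its lowest located minimum, in electronic energy at B3LYP-D3(BJ)/def2-TZVP//B3LYP-D3(BJ)/def2-SVP in the gas phase. The fourth value is a -0.3 kcal/mol reaction energy between the reactant and the product, each at its lowest located minimum, in electronic energy at M06-2X/def2-TZVP//B3LYP-D3(BJ)/def2-SVP in the gas phase.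

Back to the saddle point, and I hold each barrier against my reference, level by level, in the order I used before. I begin with the opening single point: set against B3LYP-D3(BJ)/def2-SVP, B3LYP-D3(BJ)/6-31G(d)//B3LYP-D3(BJ)/def2-SVP lowers the barrier, counted from the reactant at its lowest located minimum, by 3.2 kcal/mol; both barriers are in electronic energy in the gas phase. For the next basis set, set against B3LYP-D3(BJ)/def2-SVP, B3LYP-D3(BJ)/def2-TZVP//B3LYP-D3(BJ)/def2-SVP moves the barrier, counted from the reactant at its lowest located minimum, by 0.1 kcal/mol: the two values count as about the same; both barriers are in electronic energy in the gas phase. Then the remaining functional: set against B3LYP-D3(BJ)/def2-SVP, M06-2X/def2-TZVP//B3LYP-D3(BJ)/def2-SVP raises the barrier, counted from the reactant at its lowest located minimum, by 2.9 kcal/mol; both barriers are in electronic energy in the gas phase.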